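Flanking the link between a benzene ring and a benzimidazole stand a methylamide group on the benzene ring and a tert-butyl group on the imidazole nitrogen.

`C[NH:5][C:10](=O)[c:3]1[cH:4]cc(C#N)[cH:9][c:7]1-[c:1]1[n:11]c2cc(-c3cnc(N)nc3)ccc2[n:13]1[C:8](C)([CH3:12])[CH3:2]`

The moving part is the single bond C1-C7, which joins the imidazole carbon C1 to the benzene carbon C7. No bond forms or breaks: this is a biaryl-type turn through the plane. Around C1-C7, C3 bears an acyl carbon, C9 bears a hydrogen, N13 bears a branched alkyl carbon and N11 is bare. The acyl carbon C10 belongs to the methylamide, and its nitrogen N5 holds a methyl group. The branched carbon C8 is the centre of the tert-butyl group, whose methyl groups include C2 and the one holding H12. H9 sits on C9, whose neighbour in the ring carries a nitrile. The aminopyrimidine ring hangs on the outer benzene ring of the benzimidazole, away from the moving part. On the benzene side, the group joined through C10-C3 turns along with it. On the benzimidazole side, the group joined through N13-C8 turns along with it.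

The drawing leaves several matters open. Which atoms face each other as the ring planes pass through alignment? How far do those planes turn? Which contacts form at the crossing? What energy does the crossing take, and how do the two minima compare?

At the top of the barrier N13 faces C9 and N11 faces C3. At the top of the barrier the dihedral angle N13-C1-C7-C3 comes to 178°. The angle between the two ring planes goes from about 75° in the starting form to 3° at the top of the barrier and to about 80° in the final form. The nearest approach on that side is H12···H9 at 1.97 Å. At the top of the barrier N11···C10 is down to 2.52 Å. C1-C7 moves from 1.49 Å through 1.50 Å at the top of the barrier to 1.49 Å. The torsion C1-N13-C8-C2 is -63° at the top of the barrier.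

Barriers are gas-phase electronic energies above the starting form; a free energy is named as such. The numbers come from OrbMol v2, a neural network potential that learned from ωB97M-V/def2-TZVPD calculations; only one starting conformer was followed. The crossing takes a barrier of 18.4 kcal/mol in electronic energy, which corresponds to 20.6 kcal/mol as a free energy of activation (298 K, low modes after Grimme). The second minimum sits 2.4 kcal/mol above the first in electronic energy. In free energy the end lies at 2.9 kcal/mol against the start. The final form faces a return barrier of 16.0 kcal/mol in electronic energy. The other way through the plane, with N13 facing C3, was not computed.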